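`CC(=O)c1ccc(/[C:6](=[CH:4]/[CH:5]=[CH2:3])[CH:9]=[CH2:7])cc1>>CC(=O)c1ccc([C:6]2=[CH:9][CH2:7][CH2:3][CH:5]=[CH:4]2)cc1`

`COC(OC)/[C:6](=[CH:4]/[CH:5]=[CH2:3])[CH:9]=[CH2:7]>>COC(OC)[C:6]1=[CH:9][CH2:7][CH2:3][CH:5]=[CH:4]1`

The pair shown is made of two reactions of a single class: each time, from left to right as drawn, a 6 pi electrocyclic ring closure.

One group is swapped between the two drawings and nothing else: the substituent on C6 is 4-acetylphenyl in the 4-acetylphenyl member and dimethoxymethyl in the dimethoxymethyl member. Going in, each left-hand side is an open chain of six carbons, read along it as C3, C5, C4, C6, C9, C7, with methylene ends at C3 and C7 and three carbon-carbon double bonds in the chain. Coming out, each right-hand side is a six-membered carbon ring with two double bonds in it.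

Same bond changes for both members. C3-C7 forms and joins the two chain ends. C5-C4 rises to a double bond, and C6-C9 rises to a double bond. C3-C5, C4-C6 and C9-C7 each drop to a single bond. Every atom pair bonded on the left is still bonded on the right, so what is gone is three double bonds, and no connection between atoms is lost.

Where the group sits: directly on C6, on both sides, and C6 is itself an atom whose bonds change. In the 4-acetylphenyl member, C6 is attached to a benzene ring carbon, with the acetyl group on the opposite ring position. In the dimethoxymethyl member, C6 is attached to a carbon bearing two methoxy groups.

Lower means more negative or less positive, and a lower member is named only where the two differ by more than 1.0 kcal/mol; one definition serves both members: right-hand side less left-hand side, taken between the reactant and the product, each at its lowest located minimum; at neither level is a structure relaxed again: reactants and products stand as optimised at B3LYP-D3(BJ)/def2-SVP; gas phase and electronic energy are common to the four reaction energies.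

At B3LYP/def2-SVP the 4-acetylphenyl member shows a reaction energy of -18.1 kcal/mol, the dimethoxymethyl member one of -19.2 kcal/mol: a difference of 1.1 kcal/mol, and the dimethoxymethyl member lies lower.

The 4-acetylphenyl member has a reaction energy of -18.8 kcal/mol at B3LYP-D3(BJ)/def2-SVP, the dimethoxymethyl member one of -20.5 kcal/mol, so that the dimethoxymethyl member lies 1.7 kcal/mol lower.

On paper, the dimethoxymethyl member's reaction forwards and the 4-acetylphenyl member's backwards add up to an exchange, whose energy is the dimethoxymethyl member's reaction energy less the 4-acetylphenyl member's.

As the level changes, the 4-acetylphenyl member's reaction energy shifts by -0.7 kcal/mol, the dimethoxymethyl member's by -1.3 kcal/mol; the difference was -1.1 kcal/mol and becomes -1.7 kcal/mol: a change of 0.6 kcal/mol.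

The count for this class covers 146 pairs built from 97 reactions: by size, reaction energies shift by 0.8 kcal/mol in the median and differences change by 0.3 kcal/mol; eight in ten differences change by no more than 1.0 kcal/mol; a lower member can be named at B3LYP/def2-SVP in 98 pairs: at B3LYP-D3(BJ)/def2-SVP the same member is lower in 95, the other in none, and the call is too close in 3; this pair is one of the pairs counted for the class.

If a pair is a new one of this class, carry the difference at B3LYP/def2-SVP over unchanged; eight times out of ten the difference at B3LYP-D3(BJ)/def2-SVP lies within 1.0 kcal/mol of that; the lower member stays the lower in 95 of 98 pairs that can be ranked; for a single reaction energy the median shift is 0.8 kcal/mol: at least twice a difference's 0.3 kcal/mol; agreement between the two settings is counted; the accuracy of either level is a separate matter.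

This pair: a change of 0.6 kcal/mol in the difference, within the 1.0 kcal/mol that covers eight pairs in ten; the ranking is the same both times: the dimethoxymethyl member lies lower at B3LYP/def2-SVP and at B3LYP-D3(BJ)/def2-SVP.

How often such an estimate holds was counted on some computed cases of the class; for further cases it may hold less often.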